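`CC(=O)O[C@:6]1(C)[CH2:8][CH:9]=[N:4]1>>CC(=O)O/[C:6](C)=[N:4]/[CH:9]=[CH2:8]`

`CC(=O)[C@:6]1(C)[CH2:8][CH:9]=[N:4]1>>CC(=O)/[C:6](C)=[N:4]/[CH:9]=[CH2:8]`

Taken from left to right as drawn, the one reaction is a four-electron ring opening of a 1-azetine and so is the other.

The single change between the two structures is the group on C6: the acetoxy member carries an acetoxy group there, bound through its ester oxygen, and the acetyl member an acetyl group, bound through its carbonyl carbon. On the left-hand side of each reaction stands a four-membered ring holding one nitrogen atom; on the right-hand side stands an open chain. In both members C8-C6 breaks, and C8 and C6 are unconnected on the right-hand side. C8-C9 rises to a double bond, with C8 as a methylene end. N4-C6 rises to a double bond, and C9-N4 drops to a single bond. The changed group stands directly on C6 on both sides: on the left-hand side on the ring carbon where C8-C6 and N4-C6 meet, on the right-hand side on the carbon of the new double bond N4-C6.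

Lower means further towards the negative; at 1.0 kcal/mol or less apart, two reaction energies are too close to call; the four reaction energies are computed at B3LYP-D3(BJ)/def2-SVP for the gas phase; the four numbers rest on the structures optimised at B3LYP-D3(BJ)/def2-SVP, on which the harmonic frequencies are computed at the same level; both reaction energies are defined alike: the difference between the reactant and the product, each at its lowest located minimum, with the left-hand side subtracted; free energy is meant at 298.15 K, with each molecule as an ideal gas at 1 atm.

The acetoxy member has a reaction energy of -10.4 kcal/mol in electronic energy, the acetyl member one of -12.3 kcal/mol: a difference of 1.9 kcal/mol, and the acetyl member lies lower.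

The reaction energies in free energy are -13.3 kcal/mol (the acetoxy member) and -13.7 kcal/mol (the acetyl member): too close to call, the difference being 0.4 kcal/mol.

The acetyl member's reaction energy less the acetoxy member's equals the energy of an exchange on paper, in which the acetyl member's reaction runs forwards and the acetoxy member's backwards.

As the kind of energy changes, the acetoxy member's reaction energy shifts by -2.9 kcal/mol, the acetyl member's by -1.4 kcal/mol; the difference between the two changes by 1.5 kcal/mol, from -1.9 kcal/mol to -0.4 kcal/mol.

For 313 pairs from 264 reactions of the class, the median shift of a reaction energy is 1.5 kcal/mol in size, the median change of a difference 0.4 kcal/mol; eight in ten differences change by 1.0 kcal/mol or less; for the 232 pairs that can be ranked in electronic energy, the ranking in free energy is the same in 198, reversed in none and too close to call in 34; this pair was itself counted.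

In the case of one more pair from this class, the difference in electronic energy is kept as the estimate in free energy, with 1.0 kcal/mol either way covering eight cases out of ten; of the 232 ranked pairs the ranking survives in 198; single reaction energies are shifted at least twice as much, 1.5 kcal/mol against 0.4 kcal/mol in the median; agreement between the two settings is counted; the accuracy of the harmonic treatment is a separate matter.

Held against that rule, this pair's difference changes by 1.5 kcal/mol, outside the rule's 1.0 kcal/mol; the ranking that can be given in electronic energy, with the acetyl member lower, is too close to call in free energy.

How often such an estimate holds was counted on some computed cases of the class; for further cases it may hold less often.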